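Here is the reaction as drawn: `c1csc([C:6]#[N+:8][O-:9])c1.CC[C:7](C)=[CH2:4]>>CC[C@@:7]1(C)[O:9][N:8]=[C:6](c2cccs2)[CH2:4]1`. Start with what sits on the reacting atoms. On the left, C6 is the carbon end of the chain C6, N8, O9, and it carries a thiophene ring, bonded through the ring carbon next to sulfur. N8 has the positive formal charge and O9 the negative one, and O9 carries no further group. In the other molecule the double bond joins two unlike ends. C4 is a bare methylene end with two hydrogens on it. C7 carries a methyl group and an ethyl group and has no hydrogen.

The step drawn here, read from left to right, is a 1,3-dipolar cycloaddition of a nitrile oxide to an alkene.

Reading across the drawing, C6-C4 forms and O9-C7 forms, and these are the two new bonds. C4-C7 drops to a single bond. C6-N8 is drawn triple on the left and double on the right. O9 and N8 stay joined. The product has a five-membered ring of O9, N8, C6, C4 and C7. The thiophene ring stays on C6, C4 is now a ring methylene between C6 and C7, and the methyl and ethyl groups both stay on C7, which also holds O9.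

Now for numbers, and two conventions come with them. Unless something else is named, an energy here is an electronic energy at B3LYP-D3(BJ)/def2-SVP in the gas phase and a barrier is counted from the complex of the two partners. By bond order is meant the Wiberg bond order in the IAO basis.

Follow the path from the reactant end. The atoms to watch are C6 and C4 on one side of the new ring, and O9 and C7 on the other. 4% into the stretch of the path in which the bonds change, the electronic energy at B3LYP-D3(BJ)/def2-SVP in the gas phase stands at 10.5 kcal/mol above the complex of the two partners; C6-C4 is 2.53 Å long (bond order 0.07), O9-C7 is 2.65 Å long (0.05).

Where does the transition state lie? 28% of the stretch of the path in which the bonds change lies before the transition state. How far have the bond changes come at that point? Judged by how far the bond changes have come at the transition state, 24% on average (under 40% early, over 60% late), the transition state is early; the per cent of the stretch says where it lies on the way, which is another measure. How high is the top? The calculation gives a 14.6 kcal/mol barrier at B3LYP-D3(BJ)/def2-SVP in the gas phase, in electronic energy, above the complex of the two partners. Beside it stands a 17.0 kcal/mol barrier at ωB97M-V/def2-TZVP//B3LYP-D3(BJ)/def2-SVP in the gas phase, in electronic energy, above the complex of the two partners. Along the path the bonds change in one stage.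

Now C6-C4 and O9-C7 on the far side of the top. 97% into the stretch of the path in which the bonds change, the electronic energy at B3LYP-D3(BJ)/def2-SVP in the gas phase stands at 30.0 kcal/mol below the complex of the two partners; C6-C4 is 1.55 Å long (bond order 0.97), O9-C7 is 1.65 Å long (0.79). The point at 97% of that stretch is not the path's end: its energy stands 10.0 kcal/mol above the minimum at the product end of the path. For the whole step the calculation finds a reaction energy of -40.0 kcal/mol at B3LYP-D3(BJ)/def2-SVP in the gas phase, in electronic energy, between the minima at the two ends of the path. With the geometries unchanged, a better level, ωB97M-V/def2-TZVP, gives this step a reaction energy of -49.5 kcal/mol.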